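Question: in this step of a diazo ketone, which bonds change between which atoms, and how does its barrier stand among the steps of its class? In `CC[C@@H:8](c1ccncc1)[C:2](=O)[CH:7]=[N+:3]=[N-:5]`, the carbonyl carbon C2 carries the oxygen and stands between two carbon neighbours, C8 and C7. C8 is a stereocentre bearing a hydrogen, an ethyl group and a pyridine ring, joined through the ring carbon opposite the ring nitrogen. C7 bears one hydrogen and the diazo group, with a positive formal charge drawn on N3 and a negative one on the terminal N5. The step as drawn is `CC[C@@H:8](c1ccncc1)[C:2](=O)[CH:7]=[N+:3]=[N-:5]>>CC[C@@H:8](c1ccncc1)[CH:7]=[C:2]=O.[N:3]#[N:5]`. As drawn, from left to right, this step is a Wolff rearrangement. On the nitrogen side, C7-N3 breaks and the diazo group leaves as dinitrogen, `[N:3]#[N:5]`, in which N3-N5 rises to a triple bond and neither atom bears a formal charge. On the carbon side, C8-C2 breaks and C8-C7 forms in the same step, which carries C8, with its hydrogen, ethyl group and pyridine ring, from C2 across to C7. C2-C7 rises to a double bond. The organic product, `CC[C@H:8]([CH:7]=[C:2]=O)c1ccncc1`, is a ketene: C2 now has two neighbours, C7 and the oxygen, with a double bond to each, and C7 bears C8 and its hydrogen. As drawn, C7 takes the place of C2 at the stereocentre, with the same handedness. The ethyl group and the pyridine ring stand outside every bond change of the step. The geometries come from B3LYP-D3(BJ)/def2-SVP; the barriers, electronic energies in the gas phase, count from the reactant at its lowest located minimum. Between B3LYP/def2-SVP and B3LYP-D3(BJ)/def2-SVP this step's barrier moves by +1.1 kcal/mol: from 42.4 kcal/mol to 43.5 kcal/mol. Among the 97 steps of its class computed alike the median move is 0.0 kcal/mol; between -0.7 kcal/mol and +0.8 kcal/mol lie eight of ten: this step lies over the upper end of that span. Between B3LYP/def2-SVP and B3LYP-D3(BJ)/def2-SVP the class's median move is small, 0.0 kcal/mol: on a next step of this class computed alike it is the allowance that counts: 0.8 kcal/mol around the barrier at B3LYP/def2-SVP with the median added, as in eight of ten or more of these steps. On this step itself 42.4 kcal/mol with the median added gives 42.4 kcal/mol, 1.1 kcal/mol from the 43.5 kcal/mol at B3LYP-D3(BJ)/def2-SVP: outside that allowance. This step's barrier is better taken from ωB97M-V/def2-TZVP, which on the same geometries gives 32.6 kcal/mol.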